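`CO[C@@H:2]([CH:7]=[CH2:6])[O:8][C:4]#[N:1]`

N1-C6 has to form and O8-C2 has to break: the nitrogen of the cyano group ends up on the terminal methylene carbon, and the oxygen that tied that cyano group to C2 ends up off C2 and on C4 alone. The whole step as drawn: `CO[C@@H:2]([CH:7]=[CH2:6])[O:8][C:4]#[N:1]>>CO/[CH:2]=[CH:7]\[CH2:6][N:1]=[C:4]=[O:8]`.

The reactant is `C=C[C@H](OC)OC#N`, labelled `CO[C@@H:2]([CH:7]=[CH2:6])[O:8][C:4]#[N:1]`. It is an open chain with no ring. C2 is its stereocentre, and it carries four different things: a hydrogen, a methoxy group, the vinyl group made of C7 and C6, and O8. C7 has one hydrogen, and C6 has two and ends the chain. O8 links C2 to C4, and C4 is triply bonded to N1, so C4 and N1 are the cyano group.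

The other bonds along the chain change their order. C4-O8 rises to a double bond. N1-C4 goes from triple to double as drawn. C2-C7 rises to a double bond. C7-C6 drops to a single bond. Going round, the reacting atoms are N1, C4, O8, C2, C7 and C6, and at the transition state they form a ring of six atoms.

Now the groups. The methoxy group is the one substituent on the reacting atoms, on C2, and it is still on C2 in the product, `CO/C=C\CN=C=O`, labelled `CO/[CH:2]=[CH:7]\[CH2:6][N:1]=[C:4]=[O:8]`. There C2 is a double-bond carbon with the methoxy group and one hydrogen, so the stereocentre of the reactant is gone. The double bond is drawn in the (Z) form, with the methoxy group and C6 on the same side. C6 is now a methylene group between C7 and N1. N1 is doubly bonded to C4, C4 is doubly bonded to O8, and O8 ends the chain.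

48 reactions that we have computed ourselves make up a card of this reaction's class: each, as drawn, a [3,3]-sigmatropic rearrangement of an allylic cyanate or thiocyanate to an isocyanate or isothiocyanate, each with a path that joins its two ends; all of them are computed here along the path that forms the new stereogenic double bond in the (Z) form, and start from an allyl cyanate or allyl thiocyanate. Energies are electronic energies at ωB97M-V/def2-TZVP//B3LYP-D3(BJ)/def2-SVP in the gas phase; a barrier counts from the minimum at the reactant end of the path. Eight of ten barriers of the card lie between 14.2 kcal/mol and 19.8 kcal/mol; the median is 17.6 kcal/mol. As an estimate for a member left out, the median of the others has a mean absolute error of 2.0 kcal/mol; for 67% of the members it lies within two kcal/mol. The card's estimate for this reaction, made without it, comes to 17.6 kcal/mol. Computed for this reaction itself, the barrier is 13.8 kcal/mol. That lies under the lower end of the span of the card's middle eight tenths. The estimate is 3.8 kcal/mol too high; this miss is larger than the card's mean error, 2.0 kcal/mol. At the saddle point, N1-C6 measures 2.40 Å to 2.65 Å in eight of ten of the card's reactions, 2.56 Å by the card's estimate and 2.62 Å in the calculation; O8-C2 measures 1.97 Å to 2.13 Å in eight of ten of the card's reactions, 2.04 Å by the card's estimate and 2.11 Å in the calculation. The saddle point is early, judged by how far the bond changes have come.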